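Let us start with the bonds that have to be made and broken between the labelled atoms, so put the reaction in front of you: `O=[C:4]1[CH2:8][C@H:2](c2ncco2)[O:1]1>>O=[C:4]=[O:1].c1coc([CH:2]=[CH2:8])n1`. The step drawn here, read from left to right, is a loss of carbon dioxide from a beta-lactone ([2+2] cycloreversion to an alkene).

What do you have on the left? You have a single molecule, built around a four-membered lactone ring that runs O1, C4, C8, C2 and back to O1. C4 is the carbonyl carbon of the lactone: it bears a doubly bonded oxygen outside the ring, and it is tied to O1 on one side and to C8 on the other. C8 is a methylene carbon with two hydrogens, and it links C4 to C2. C2 bears one hydrogen and an oxazole ring, and it is the stereocentre of the molecule.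

What is that substituent, exactly? You are looking at a five-membered ring with one nitrogen and one oxygen, joined to C2 through the ring carbon that lies between these two heteroatoms. It stands unchanged on both sides of the arrow.

Now, which bonds change? C8-C4 breaks, and C2-O1 breaks. These two bonds lie opposite each other in the four-membered ring. C8-C2 rises to a double bond, and O1-C4 rises to a double bond. Does any atom find a new partner? None does: both of these bonds are already there on the left.

And what do you have on the right? Carbon dioxide, whose C4 now bears two doubly bonded oxygens, and an alkene with a terminal methylene at C8 and the oxazole ring on C2.

Barriers from the reactant at its lowest located minimum, in electronic energy, in the gas phase, on geometries optimised at B3LYP-D3(BJ)/def2-SVP. From B3LYP-D3(BJ)/def2-SVP to ωB97M-V/def2-TZVP this step's barrier goes from 32.4 kcal/mol to 41.4 kcal/mol: by +9.0 kcal/mol. Of its class 166 steps are computed alike: for them that move has a median of +6.4 kcal/mol, and eight of ten lie between +4.3 kcal/mol and +8.0 kcal/mol: this step lies over the upper end of that span. For a next step of this class computed alike: add the class's median to the barrier at B3LYP-D3(BJ)/def2-SVP and allow for 2.1 kcal/mol: so near the sum came to the barrier at ωB97M-V/def2-TZVP in eight of ten or more of these steps. For this step the sum is 38.8 kcal/mol and the barrier at ωB97M-V/def2-TZVP 41.4 kcal/mol: 2.6 kcal/mol apart, outside the allowance.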